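`C=C[C:9]#[N+:1][O-:6].CC/[CH:7]=[CH:8]/C(=O)OC`

At the saddle point the reacting atoms form a ring of five atoms: C9, N1, O6, C7 and C8. Read from the structures, C9 carries the vinyl group, C7 the ethyl group and C8 the ester group. Two new bonds are needed: C9-C8 forms and O6-C7 forms. C8-C7 drops to a single bond, and C9-N1, drawn triple in `C=CC#[N+][O-]`, stands double in `C=CC1=NO[C@H](CC)[C@H]1C(=O)OC`. As drawn, from left to right, this step is a 1,3-dipolar cycloaddition of a nitrile oxide to an alkene.

What has to be known before any energy can be trusted as a statement about this step? To begin with, where the structures came from. The saddle point and the minima on both sides were optimised at B3LYP-D3(BJ)/def2-SVP, and every other level named below is a single point on those geometries. That leaves three questions. How high is the barrier at the geometry's own level? What is the reaction energy there? And what does each figure become once the level is changed?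

Barriers are counted from the separated molecules; unless something else is named they are given in electronic energy, in the gas phase, at B3LYP-D3(BJ)/def2-SVP. For the geometry's own level, the calculation finds a barrier in electronic energy above the separated molecules at B3LYP-D3(BJ)/def2-SVP in the gas phase that comes to 7.0 kcal/mol. Across the whole step stands a -42.5 kcal/mol reaction energy in electronic energy between the separate, relaxed molecules of the two sides at B3LYP-D3(BJ)/def2-SVP in the gas phase.

How much of this belongs to the level? Take B3LYP/def2-SVP next. Its answer for the saddle point is a barrier in electronic energy above the separated molecules at B3LYP/def2-SVP//B3LYP-D3(BJ)/def2-SVP in the gas phase that comes to 14.8 kcal/mol. Going from B3LYP-D3(BJ)/def2-SVP to B3LYP/def2-SVP//B3LYP-D3(BJ)/def2-SVP, in electronic energy in the gas phase, raises the barrier, counted from the separated molecules, by 7.8 kcal/mol. For the two sides of the step, this level has a -34.1 kcal/mol reaction energy in electronic energy between the separate, relaxed molecules of the two sides at B3LYP/def2-SVP//B3LYP-D3(BJ)/def2-SVP in the gas phase.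

What does a different name on the same basis set give? At the saddle point, the next entry is a barrier in electronic energy above the separated molecules at ωB97X-D/def2-SVP//B3LYP-D3(BJ)/def2-SVP in the gas phase that comes to 10.9 kcal/mol. Going from B3LYP-D3(BJ)/def2-SVP to ωB97X-D/def2-SVP//B3LYP-D3(BJ)/def2-SVP, in electronic energy in the gas phase, raises the barrier, counted from the separated molecules, by 4.0 kcal/mol. The two sides of the step now stand at a -48.7 kcal/mol reaction energy in electronic energy between the separate, relaxed molecules of the two sides at ωB97X-D/def2-SVP//B3LYP-D3(BJ)/def2-SVP in the gas phase.

Two levels remain, both with the other basis set in their names. What do they say? The first of them brings a barrier in electronic energy above the separated molecules at PBE0-D3(BJ)/def2-TZVP//B3LYP-D3(BJ)/def2-SVP in the gas phase that comes to 10.1 kcal/mol. Going from B3LYP-D3(BJ)/def2-SVP to PBE0-D3(BJ)/def2-TZVP//B3LYP-D3(BJ)/def2-SVP, in electronic energy in the gas phase, raises the barrier, counted from the separated molecules, by 3.2 kcal/mol. Its figure for the step as a whole is a -45.6 kcal/mol reaction energy in electronic energy between the separate, relaxed molecules of the two sides at PBE0-D3(BJ)/def2-TZVP//B3LYP-D3(BJ)/def2-SVP in the gas phase.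

One level is left to check. The saddle point here has a barrier in electronic energy above the separated molecules at M06-2X/def2-TZVP//B3LYP-D3(BJ)/def2-SVP in the gas phase that comes to 14.9 kcal/mol. The step as a whole has a -44.7 kcal/mol reaction energy in electronic energy between the separate, relaxed molecules of the two sides at M06-2X/def2-TZVP//B3LYP-D3(BJ)/def2-SVP in the gas phase. Going from B3LYP-D3(BJ)/def2-SVP to M06-2X/def2-TZVP//B3LYP-D3(BJ)/def2-SVP, in electronic energy in the gas phase, raises the barrier, counted from the separated molecules, by 7.9 kcal/mol.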